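Note to self: start with what sits on the reacting atoms as drawn, here `Cl[C:3]#[N+:5][O-:4].FC(F)(F)[N:8]=[CH2:2]>>FC(F)(F)[N:8]1[C:3](Cl)=[N:5][O:4][CH2:2]1`. As drawn, from left to right, this step is a 1,3-dipolar cycloaddition of a nitrile oxide to an imine.

The nitrile oxide, `Cl[C:3]#[N+:5][O-:4]`, is a chain of three reacting atoms, C3, N5 and O4. C3 carries a chlorine as its one substituent and is triply bonded to N5. N5 carries the formal positive charge, O4 the formal negative charge, and O4 is the open end of the chain. The imine, `FC(F)(F)[N:8]=[CH2:2]`, brings two reacting atoms, N8 and C2, joined by a double bond. N8 bears the trifluoromethyl group, attached through that group's carbon. C2 is a methylene end with two hydrogens and nothing else on it.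

Now pair the ends. The chain ends in C3 and O4, and the imine offers N8 and C2. Two bonds form: C3-N8 joins the chlorine-bearing carbon to the nitrogen with the trifluoromethyl group, and O4-C2 joins the oxygen to the methylene carbon. N8-C2 drops to a single bond. C3-N5, drawn triple in the nitrile oxide, is drawn double in the product. Both molecules keep all their atoms, and the chlorine and the trifluoromethyl group stay on the atoms that held them.

What is new in `FC(F)(F)[N:8]1[C:3](Cl)=[N:5][O:4][CH2:2]1` is a five-membered ring closed by those two new bonds, with both formal charges gone. N8 now bears three single bonds, to C3, C2 and the trifluoromethyl group, and C2 bears O4, N8 and its two hydrogens.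

B3LYP-D3(BJ)/def2-SVP, gas phase, for energies, geometries and harmonic frequencies alike; in this class two molecules meet at the saddle point, and both barriers count from the separated molecules. The energy that vibrations keep at absolute zero, the zero-point energy, differs between starting point and saddle point: that difference is added. A correction of +0.9 kcal/mol leads from 3.6 kcal/mol in electronic energy to 4.5 kcal/mol with zero-point energy. Over 57 counted reactions of the class: a median of +0.8 kcal/mol, +0.5 kcal/mol to +1.4 kcal/mol for four in five. What to try on a further reaction of the class: add 0.8 kcal/mol, allow a margin of 0.6 kcal/mol; at least four cases in five stayed inside that. This reaction's own sum, 4.4 kcal/mol, misses the computed 4.5 kcal/mol by 0.1 kcal/mol: inside the margin.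

How often such an estimate holds was counted on some computed cases of the class; for further cases it may hold less often.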